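`CCO[C:5]1=[CH:1][C:6](=O)[C@H:4]1C#N`

In the four-membered ring of the reactant, an ethoxy group sits on the alkene carbon C5 and a cyano group on the neighbouring saturated carbon C4, which also bears one hydrogen and is a stereocentre as drawn. The carbonyl carbon C6 lies between C4 and the other alkene carbon C1, which bears one hydrogen. The reaction as drawn is `CCO[C:5]1=[CH:1][C:6](=O)[C@H:4]1C#N>>CCO/[C:5]([CH:1]=[C:6]=O)=[CH:4]\C#N`. As drawn, from left to right, this step is an electrocyclic ring opening of a cyclobutenone to a vinylketene. The ring atoms run in the order C5, C1, C6, C4, with a double bond between C5 and C1 and single bonds around the rest of the ring. One bond breaks: C6-C4, the single bond between the carbonyl carbon and the carbon that carries the cyano group. No bond forms between atoms that were apart in the reactant; the other three changes are changes of order along the chain that the broken ring leaves. C1-C5 drops to a single bond, C6-C1 rises to a double bond, and C5-C4 rises to a double bond. The carbon-oxygen bonds and the cyano group are drawn alike on both sides. The product is an open chain with a ketene end: C6 now bears two double bonds, one to its oxygen and one to C1, which keeps its hydrogen. C5 bears the ethoxy group and is doubly bonded to C4. C4, which bears the cyano group and one hydrogen, is not a stereocentre, and the drawing places the ethoxy and cyano groups on the same side of the new double bond. Barriers from the minimum at the reactant end of the path, in electronic energy, in the gas phase, on geometries optimised at B3LYP-D3(BJ)/def2-SVP. This step's barrier reads 14.6 kcal/mol at B3LYP/def2-SVP and 14.1 kcal/mol at B3LYP-D3(BJ)/def2-SVP, a move by -0.5 kcal/mol. The 95 steps of its class computed alike show -0.6 kcal/mol in the median for that change, eight of ten between -1.0 kcal/mol and -0.3 kcal/mol: this step lies inside that span. A next step of this class computed alike: its barrier at B3LYP/def2-SVP plus the class's median, give or take 0.4 kcal/mol, is what to expect at B3LYP-D3(BJ)/def2-SVP: it held in eight of ten or more of these steps. On this step itself 14.6 kcal/mol with the median added gives 14.0 kcal/mol, 0.1 kcal/mol from the 14.1 kcal/mol at B3LYP-D3(BJ)/def2-SVP: within that allowance; with nothing added the two barriers lie 0.5 kcal/mol apart; this step is itself among the 95 steps counted.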